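How far along its path does the saddle point of the step `O=c1o[cH:7][cH:1][cH:9][cH:2]1.COC(=O)[C:5](NC(C)=O)=[CH2:8]>>COC(=O)[C@:5]1(NC(C)=O)[C@H:7]2OC(=O)[C@H:2]([CH:9]=[CH:1]2)[CH2:8]1` lie, and where does this step stand among the steps of its class?

Two bonds have to be made, C2-C8 and C7-C5, and no bond has to break outright. The remaining changes are changes of order: C8-C5 drops to a single bond, C2-C9 drops to a single bond, C1-C7 drops to a single bond, and C9-C1 rises to a double bond. The step drawn here, read from left to right, is a Diels-Alder reaction of a 2-pyrone with an alkene.

The pyrone, `O=c1[cH:2][cH:9][cH:1][cH:7]o1`, is a six-membered ring of five carbons and one oxygen, and one of those carbons is a carbonyl carbon. The ring oxygen and the carbonyl carbon are neighbours, and the four remaining ring atoms run in the order C7, C1, C9, C2. Each of these four carbons carries one hydrogen and nothing else beyond the ring. C7 is bonded to the ring oxygen, and C2 is bonded to the carbonyl carbon. In the Kekulé drawing of this ring, C1-C7 and C2-C9 are the double bonds and C9-C1 is a single bond.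

The alkene, `[CH2:8]=[C:5](NC(C)=O)C(=O)OC`, has its double bond between C5 and C8. C8 is a methylene end with two hydrogens. C5 carries two groups: a methyl ester, attached through its carbonyl carbon, and an acetylamino group, attached through its nitrogen, which also holds one hydrogen.

The reacting carbons pair up this way: the methylene end C8 joins C2, the ring carbon beside the lactone carbonyl, and C5, with its ester and acetylamino groups, joins C7, the ring carbon beside the ring oxygen.

The product, `COC(=O)[C@@:5]1(NC(C)=O)[CH2:8][C@H:2]2[CH:9]=[CH:1][C@@H:7]1OC2=O`, is a bridged bicycle: a six-membered carbon ring holding one double bond, spanned by the lactone unit of oxygen and carbonyl carbon. In it, C7 carries the ring oxygen, one hydrogen, C1 and C5, while C2 carries the carbonyl carbon, one hydrogen, C9 and C8. C5 now carries C7, C8 and the two groups it brought. C8 stands as a methylene between C5 and C2, and C9 and C1, each with its one hydrogen, share the double bond of the product. The drawing fixes the configuration at C2, C5 and C7.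

A bond's progress is the share made of its change in Wiberg bond order from end to end of the path; the energies, electronic, in the gas phase, at B3LYP-D3(BJ)/def2-SVP, count from the complex of the two partners. 25.9 kcal/mol up to the saddle point, -3.6 kcal/mol from end to end of the path. The saddle point in numbers: C2-C8 1.93 Å (bond order 0.55) and C7-C5 2.54 Å (bond order 0.21).

40%: so far, on the mean, the two forming bonds have come at the saddle point; over 55 steps of the class, computed alike, the median is 40%, and the middle eight tenths run from 37% to 42%: this step lies inside that span. Up to a reaction energy of -13.9 kcal/mol, their median, these steps make up the more downhill half, with saddle points at a median of 39%; the other half at 41%: in this class the bonds have come less far at the saddle points of the more downhill steps; this step is of the less downhill half. Beside two other classes computed alike, from the most downhill on, each with its median reaction energy and the median of how far the bonds have come at its saddle points: 51 steps of the kind a 1,3-dipolar cycloaddition of a nitrile imine to a nitrile: -78.8 kcal/mol, 17%; this step's own class, 55 steps: -13.9 kcal/mol, 40%; 39 steps of the kind a loss of carbon dioxide from a 4-alkylidene beta-lactone to an allene: -3.5 kcal/mol, 61%. Within 3 points of the median of this step's class: there lie eight of ten or more of its steps, and so much a next step of the class has to allow for; less far the more downhill that next step is. With the geometries unchanged, a better level, ωB97M-V/def2-TZVP, gives this step a barrier of 30.0 kcal/mol and a reaction energy of -12.5 kcal/mol. At ωB97M-V/def2-TZVP the median reaction energy for this step's class would be about -21 kcal/mol in place of -13.9 kcal/mol.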